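The groups at the reacting atoms stand in the drawing itself: `C[CH2:3][OH:6].Fc1ccc(C[CH:1]=[O:4])cc1>>C[CH:3]=[O:6].Fc1ccc(C[CH2:1][OH:4])cc1`. As drawn, from left to right, this step is an uncatalysed transfer of two hydrogens from an alcohol to a carbonyl group. Ethanol, on the left, carries its hydroxyl group on C3, and C3 also bears a methyl group, the hydrogen H3 and one further hydrogen; O6 holds H6. The second molecule is an aldehyde: C1 is doubly bonded to O4, bears one hydrogen and is joined to a methylene group, and that methylene group stands on a benzene ring with a fluorine atom para to it. H3 passes from C3 to C1: H3-C3 breaks and H3-C1 forms. H6 passes from O6 to O4: O6-H6 breaks and H6-O4 forms. C3-O6 rises to a double bond, and the product on this side is acetaldehyde, in which C3 bears the methyl group and one hydrogen. C1-O4 drops to a single bond, and the product on the other side is an alcohol, in which C1 bears two hydrogens and O4 bears the former H6. The structures are the gas-phase ones throughout, and a solvent model is laid on them in single-point calculations; every barrier here is an electronic energy at B3LYP-D3(BJ)/def2-SVP; as its zero a barrier has the separated molecules. For this step a barrier of 20.2 kcal/mol in a conductor-like polarizable continuum model of acetonitrile stands beside one of 19.4 kcal/mol in the SMD (solvation model based on density) continuum model of acetonitrile, a shift of -0.8 kcal/mol with the change of model. Among the steps counted for the class, 249 in all, the shift of the barrier has -0.8 kcal/mol as its median and -1.0 kcal/mol to -0.5 kcal/mol as the span of eight in ten; this step is one of the counted; it lies within that span. Should a further step of the class come up, the estimate of the barrier in the SMD model of acetonitrile is the value in the conductor-like model of acetonitrile less 0.8 kcal/mol, the margin being 0.3 kcal/mol (so far does the span reach from its median); what the margin covers is the shift's spread among the counted steps, not a model's error. For the step at hand, 20.2 kcal/mol less 0.8 kcal/mol gives 19.4 kcal/mol, the very value computed in the SMD model of acetonitrile, to the tenth; without the 0.8 kcal/mol of the rule the gap is 0.8 kcal/mol. On the same geometries the more reliable ωB97M-V/def2-TZVP puts this step's gas-phase barrier 8.4 kcal/mol higher than B3LYP-D3(BJ)/def2-SVP does.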